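The forecaster saw the drawn structures, the list of bonds that change, and the question asked; it saw no energy, no distance and no geometry from the calculation. The starting material is `[CH3:4]/[C:1](=[N:9]\[OH:8])[C@H]1CO1`, with a methyl group and an epoxide ring on C1 and a hydroxyl group on N9. The products are `[CH2:4]=[C:1]([N:9]=[O:8])[C@H]1CO1` and `[H][H]`. Read off the drawing, C4-H4 breaks, O8-H8 breaks, and H4-H8 forms. The double bonds move along the chain between them: C4-C1 rises to a double bond, C1-N9 drops to a single bond, and N9-O8 rises to a double bond. The reacting atoms H4, C4, C1, N9, O8 and H8 form a ring of six atoms.

The forecaster reasoned that two strong bonds to hydrogen would have to be largely given up while the new bond between the hydrogens was still unfinished. It reasoned that the nitroso product should be less stable than the starting material, so that the step should cost energy overall. The forecaster concluded that the barrier should be set by this bond breaking and by the unfavourable energy balance. The forecaster inferred that products lying above the reactant should place the transition state late. It expected the bond from carbon to hydrogen to be stretched past its midpoint, and it expected the two hydrogens to stand close to their final separation yet still apart from it.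

Now the geometry that the calculation gives. In the starting material it finds a C4-H4 distance of 1.10 Å at the reactant end of the path and an O8-H8 distance of 0.98 Å. The saddle point has H4-H8 at 0.87 Å and C4-H4 at 1.76 Å and O8-H8 at 1.51 Å at the transition state, and the calculation gives an H4-H8 distance of 0.76 Å at the product end of the path. To put the bonds on a common scale, by bond order is meant the Wiberg bond order in the IAO basis, by charge the IAO charge, at B3LYP-D3(BJ)/def2-SVP. On that scale the calculation gives an H4-H8 bond order of 0.64 at the transition state, and the bond order of C4-H4 at the transition state, 0.25, and that of O8-H8, 0.26, are about the same. According to the calculation, on average the three forming and breaking bonds stand at 69% of their change in bond order at the transition state, and along the path the bonds change in one stage. The motion across the saddle point carries a single imaginary frequency of 1093i cm-1.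

The cost comes next, and for it the level is ωB97M-V/def2-TZVP//B3LYP-D3(BJ)/def2-SVP in the gas phase and the energies are given in electronic energy, unless something else is named; a barrier is counted from the minimum at the reactant end of the path. The calculation gives a 73.7 kcal/mol barrier in electronic energy above the minimum at the reactant end of the path at ωB97M-V/def2-TZVP//B3LYP-D3(BJ)/def2-SVP in the gas phase. For the whole step it gives a reaction energy of 49.4 kcal/mol in electronic energy between the minima at the two ends of the path at ωB97M-V/def2-TZVP//B3LYP-D3(BJ)/def2-SVP in the gas phase.

The guesses can now be taken one at a time. On the barrier, the blind forecast of 62.0 kcal/mol for the barrier in electronic energy above the minimum at the reactant end of the path at ωB97M-V/def2-TZVP//B3LYP-D3(BJ)/def2-SVP in the gas phase came out 11.7 kcal/mol too low. On the place of the saddle point along the path, the blind forecast that the transition state would be late holds: this is a late transition state. On the two hydrogens, the blind forecast of 0.95 Å for H4-H8 at the transition state came out 0.08 Å too long, which counts as a hit. On the methyl hydrogen and its carbon, the forecast of 1.45 Å for C4-H4 came out 0.31 Å too short.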